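In `C/[N+:9]([O-:1])=[CH:2]/C#N.COC(=O)[C:3]#[N:4]>>COC(=O)[C:3]1=[N:4][C@@H:2](C#N)[N:9](C)[O:1]1` the bonds to make are C2-N4 and O1-C3, and nothing breaks outright as drawn. As drawn, from left to right, this step is a 1,3-dipolar cycloaddition of a nitrone to a nitrile.

The molecule on the left is the nitrone. Its carbon C2 carries one hydrogen and a cyano group and is double-bonded to N9. N9 has a formal plus charge and bears a methyl group and O1, and O1 has a formal minus charge. The molecule on the right is methyl cyanoformate, a nitrile whose carbon C3 carries a methyl ester group directly and is triple-bonded to N4. That puts two nitrile units on the page, and they need keeping apart: the cyano group on C2 stays untouched, while C3 and N4 are the unit that reacts.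

C2-N4 forms, joining the nitrone carbon to the nitrile nitrogen. O1-C3 forms, joining the nitrone oxygen to the nitrile carbon. C2-N9 drops to a single bond, and N4-C3 drops to a double bond. The formal charges on N9 and O1 are gone from the drawn product.

The product has one new five-membered ring, holding O1, C3, N4, C2 and N9. C3 now bears O1, the ester group and the double bond to N4. C2 bears a hydrogen, the cyano group, N4 and N9, and is drawn as a defined stereocentre. N9 is neutral and keeps its methyl group.

Geometries from B3LYP-D3(BJ)/def2-SVP; on them electronic energies in the gas phase, barriers from the separated molecules. This step's barrier is 18.0 kcal/mol at B3LYP/def2-SVP and 12.3 kcal/mol at B3LYP-D3(BJ)/def2-SVP: it moves by -5.7 kcal/mol. Among the 49 steps of its class computed alike the median move is -6.4 kcal/mol; between -7.1 kcal/mol and -5.6 kcal/mol lie eight of ten: this step lies inside that span. A next step of this class computed alike: its barrier at B3LYP/def2-SVP plus the class's median, give or take 0.8 kcal/mol, is what to expect at B3LYP-D3(BJ)/def2-SVP: it held in eight of ten or more of these steps. On this step itself 18.0 kcal/mol with the median added gives 11.6 kcal/mol, 0.7 kcal/mol from the 12.3 kcal/mol at B3LYP-D3(BJ)/def2-SVP: within that allowance; without the median added the miss is 5.7 kcal/mol; this step is itself among the 49 steps counted.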